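`[H]/N=[C:7](\C)[C:6](=C)[C:5](N)=[O:3]`

Student: How does the group on C7 get from carbon to oxygen in this step, and how high is the climb?

Let us start with what the drawing shows. The reactant is `[H]/N=[C:7](\C)[C:6](=C)[C:5](N)=[O:3]`. C7 carries a methyl group and an imine nitrogen, and it is bonded to C6. C6 in turn bears a terminal methylene group through a double bond and is joined to C5, the carbon of an amide, which holds an amino group and the oxygen O3. The product is `[H]/N=[C:7](\C)[O:3][C:5](N)=[C:6]=C`. There C7 sits on O3. So C6-C7 breaks and C7-O3 forms. In the drawings C5-O3 drops to a single bond, and C5-C6 rises to a double bond, which leaves C6 as the middle carbon of an allene. The reacting atoms C7, C6, C5 and O3 make a ring of four atoms at the transition state.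

What would one expect from the structures alone? The forecaster reasoned that a shift of a carbon group through so small a ring should be awkward and should carry a high barrier. It reasoned that the product gives up a conjugated amide for an allene, so the step should run uphill and the transition state should be late. The forecaster thought that C6-C7 would have to stretch before O3 could reach C7, so that C6-C7 would change before C7-O3. It reasoned that the two nitrogen atoms might help the migrating carbon and the emerging allene, but that neither would be enough to open an intermediate. The path was therefore expected to run in one stage.

Now we follow the path. Two conventions are needed for that: the level is B3LYP-D3(BJ)/def2-SVP in the gas phase and the energies are given in electronic energy, unless something else is named; a barrier is counted from the minimum at the reactant end of the path. Likewise, the charges are IAO charges and the bond orders are of Wiberg's kind, in the IAO basis.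

Look at the two bonds of C7 near the reactant end: at 2% of the stretch of the path in which the bonds change the electronic energy at B3LYP-D3(BJ)/def2-SVP in the gas phase is 23.9 kcal/mol above the minimum at the reactant end of the path, with C7-O3 at 2.28 Å (bond order 0.03), C6-C7 at 1.60 Å (0.93).

The next thing to ask is where the top lies. According to the calculation, the transition state lies at 62% of the stretch of the path in which the bonds change. For the two bonds of C7 there, at the transition state, C6-C7 and C7-O3 are about equally far along. On the position: the blind forecast that the transition state would be late does not hold: judged by how far the bond changes have come, the transition state is central.

How high is the top? The calculation gives a 78.9 kcal/mol barrier in electronic energy above the minimum at the reactant end of the path at B3LYP-D3(BJ)/def2-SVP in the gas phase. With the second functional on the same geometry it gives a 79.4 kcal/mol barrier in electronic energy above the minimum at the reactant end of the path at ωB97M-V/def2-TZVP//B3LYP-D3(BJ)/def2-SVP in the gas phase. On the height: the blind forecast of 46.0 kcal/mol for the barrier in electronic energy above the minimum at the reactant end of the path at B3LYP-D3(BJ)/def2-SVP in the gas phase came out 32.9 kcal/mol too low.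

Do the two bonds of C7 change one by one? The calculation finds that C6-C7 reaches half of its change at 55% of the stretch of the path in which the bonds change, and that C7-O3 reaches half of its change at 58% of that stretch. On the sequence: the blind forecast that C6-C7 would change before C7-O3 along the path stays open: the calculation does not settle it. On the shape of the path: the forecast that the path would run in one stage holds: along the path the bonds change in one stage.

Finally, look at the same two bonds at the product end, where C7 has arrived on oxygen: at 99% of the stretch of the path in which the bonds change the electronic energy at B3LYP-D3(BJ)/def2-SVP in the gas phase is 58.4 kcal/mol above the minimum at the reactant end of the path, with C7-O3 at 1.42 Å (bond order 0.89), C6-C7 at 2.48 Å (0.03).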